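`c1cncc(C/[C:4](=[O+:7]/[O-:8])[CH2:6]c2cccnc2)c1`

Let us begin with what is on the board. C4 is the carbon of a carbonyl oxide: it is double-bonded to O7, which carries the formal positive charge, and O7 is bonded to the end oxygen O8, which carries the formal negative charge. C4 has two carbon neighbours. One is a methylene group bearing a pyridine ring. The other is C6, also a methylene carbon bearing a pyridine ring, and one of its two hydrogens is the named H6.

We write the step out in full: `c1cncc(C/[C:4](=[O+:7]/[O-:8])[CH2:6]c2cccnc2)c1>>c1cncc(C/[C:4]([O:7][OH:8])=[CH:6]\c2cccnc2)c1`. As drawn, from left to right, this step is a 1,4-shift of a hydrogen from the syn alkyl group of a carbonyl oxide to its end oxygen.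

Reading the two sides, we see H6-O8 form and H6-C6 break. C6-C4 rises to a double bond, and C4-O7 drops to a single bond. The right side is neutral: the formal charges on O7 and O8 are gone, and O8 now holds the former H6.

What would a forecaster make of this from the drawing alone? The forecaster reasoned that H6 was a hydrogen of the benzylic type. It reasoned that the character developing at C6 would spread into the pyridine ring. The forecaster expected this to trim the barrier below that of a simple methyl-substituted carbonyl oxide. The forecaster assumed that electronic energy without zero-point correction would sit a bit above the thermally relevant value. The forecaster judged that turning a high-energy carbonyl oxide into a neutral product should be substantially exothermic. Conjugation of the new double bond with the pyridine ring was expected to push that further.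

Now we need numbers. What follows is electronic energy at ωB97M-V/def2-TZVP on geometries from B3LYP-D3(BJ)/def2-SVP in the gas phase wherever nothing else is named, with each barrier counted from the reactant at its lowest located minimum.

How high is the saddle point? The calculation gives a barrier in electronic energy above the reactant at its lowest located minimum at ωB97M-V/def2-TZVP//B3LYP-D3(BJ)/def2-SVP in the gas phase that comes to 13.4 kcal/mol. The blind forecast of 17.0 kcal/mol for the barrier in electronic energy above the reactant at its lowest located minimum at ωB97M-V/def2-TZVP//B3LYP-D3(BJ)/def2-SVP in the gas phase was 3.6 kcal/mol too high.

The same saddle point can also be counted from where the path itself begins. Counted that way, we have a barrier in electronic energy above the minimum at the reactant end of the path at ωB97M-V/def2-TZVP//B3LYP-D3(BJ)/def2-SVP in the gas phase that comes to 13.8 kcal/mol.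

Now we leave the structures alone and change the level. Keeping the structures of the saddle point and of the minima on both sides as B3LYP-D3(BJ)/def2-SVP gave them, the barrier in electronic energy above the reactant at its lowest located minimum in the gas phase is 14.3 kcal/mol at B3LYP-D3(BJ)/def2-SVP, 14.3 kcal/mol at M06-2X/def2-TZVP, 12.0 kcal/mol at PBE0-D3(BJ)/def2-SVP, 14.4 kcal/mol at ωB97X-D/def2-TZVP and 13.4 kcal/mol at ωB97M-V/def2-TZVP.

We take the shifts one at a time, against the level that made the geometries. In electronic energy in the gas phase, the change from B3LYP-D3(BJ)/def2-SVP to M06-2X/def2-TZVP//B3LYP-D3(BJ)/def2-SVP moves the barrier, counted from the reactant at its lowest located minimum, by 0.0 kcal/mol, which counts as about the same. Next on the board, in electronic energy in the gas phase, the change from B3LYP-D3(BJ)/def2-SVP to ωB97X-D/def2-TZVP//B3LYP-D3(BJ)/def2-SVP moves the barrier, counted from the reactant at its lowest located minimum, by 0.1 kcal/mol, which counts as about the same. Last on the board, in electronic energy in the gas phase, the change from B3LYP-D3(BJ)/def2-SVP to PBE0-D3(BJ)/def2-SVP//B3LYP-D3(BJ)/def2-SVP lowers the barrier, counted from the reactant at its lowest located minimum, by 2.3 kcal/mol.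

Now the place the step leads to. We write a reaction energy in electronic energy between the minima at the two ends of the path at ωB97M-V/def2-TZVP//B3LYP-D3(BJ)/def2-SVP in the gas phase that comes to -19.0 kcal/mol. The geometry's own level gives a reaction energy in electronic energy between the minima at the two ends of the path at B3LYP-D3(BJ)/def2-SVP in the gas phase that comes to -16.7 kcal/mol. The separated sides show a reaction energy in electronic energy between the separate, relaxed molecules of the two sides at ωB97M-V/def2-TZVP//B3LYP-D3(BJ)/def2-SVP in the gas phase that comes to -19.4 kcal/mol. The blind forecast of -20.0 kcal/mol for the reaction energy in electronic energy between the separate, relaxed molecules of the two sides at ωB97M-V/def2-TZVP//B3LYP-D3(BJ)/def2-SVP in the gas phase was 0.6 kcal/mol too low, which counts as a hit.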